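The bonds to be made in `[CH:8]#[N+:9][CH2-:4].C/[CH:5]=[N:3]/C>>C[C@H:5]1[CH:8]=[N:9][CH2:4][N:3]1C` are C8-C5 and C4-N3, and C5-N3 drops to a single bond. As drawn, from left to right, this step is a 1,3-dipolar cycloaddition of a nitrile ylide to an imine. The ylide `[CH:8]#[N+:9][CH2-:4]` is a chain of three heavy atoms: C8 carries one hydrogen and is triply bonded to N9, which bears the formal positive charge, and N9 is joined to the methylene carbon C4, which bears the formal negative charge. The imine `C/[CH:5]=[N:3]/C` has its double bond between C5 and N3; C5 carries a methyl group and one hydrogen, and N3 carries a methyl group. The new bonds close the five-membered ring of `C[C@H:5]1[CH:8]=[N:9][CH2:4][N:3]1C`, which has no formal charges: C5 now bears C8 and is a stereocentre, C8 is double-bonded to N9, C4 is a methylene group between N9 and N3, and N3 has three single bonds. In this class two molecules meet at the saddle point; its barriers here are measured from the separated molecules, at B3LYP-D3(BJ)/def2-SVP, on that level's own geometries and harmonic frequencies, each gas ideal at 1 atm, 298.15 K. A free energy of activation holds more than the electronic barrier: the changes in zero-point energy and thermal enthalpy, and the entropy change times minus the temperature. A correction of +13.6 kcal/mol leads from this step's barrier of 5.9 kcal/mol in electronic energy to 19.5 kcal/mol in free energy. Two molecules become one unit at the saddle point, so free motion turns into vibration: the entropy term alone comes to +12.5 kcal/mol. The class is counted over 30 steps: their median correction is +13.4 kcal/mol, and four in five of them fall between +12.9 kcal/mol and +14.8 kcal/mol; the step told here lies inside that range. A margin of 1.4 kcal/mol around the electronic barrier plus 13.4 kcal/mol took in at least four in five of these steps: keep it for a further step. 5.9 kcal/mol plus 13.4 kcal/mol makes 19.3 kcal/mol; computed: 19.5 kcal/mol; the gap, 0.2 kcal/mol, lies inside the margin.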